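`C/[N+:3]([O-:2])=[CH:5]/c1ccc(F)cc1.[CH:8]#[CH:9]>>C[N:3]1[O:2][CH:9]=[CH:8][C@H:5]1c1ccc(F)cc1`

`C/[CH:5]=[N+:3](/C)[O-:2].[CH:8]#[CH:9]>>C[C@@H:5]1[N:3](C)[O:2][CH:9]=[CH:8]1`

One class holds both reactions shown: taken from left to right as drawn, either one is a 1,3-dipolar cycloaddition of a nitrone to an alkyne.

The single change between the two reactions is the group on C5: the 4-fluorophenyl member carries a 4-fluorophenyl group there, the methyl member a methyl group. The left-hand side of each reaction holds two separate molecules. One is the nitrone, in which C5 is doubly bonded to N3, with a formal positive charge on N3 and a formal negative charge on O2. The other is the alkyne, with a triple bond between C8 and C9. The right-hand side of each reaction holds one neutral molecule, a five-membered ring that runs from N3 through O2, C9, C8 and C5 back to N3. In both members the right-hand side has two bonds that the left-hand side lacks: C5-C8 is a new bond, and O2-C9 is a new bond. C5-N3 drops to a single bond, C8-C9 drops to a double bond, and the formal charges on N3 and O2 are gone. On the left-hand side the changed group sits on C5, a carbon of the double bond to N3; on the right-hand side it sits on C5, the ring carbon between N3 and C8. It therefore stands directly on an atom whose bonds change. In the 4-fluorophenyl member, the fluorine stands para to the ring carbon bonded to C5.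

The four reaction energies are electronic energies, computed at B3LYP-D3(BJ)/def2-SVP; structures are not part of the comparison: reactants and products are the gas-phase ones in both media; a reaction energy is, for both members, the difference between the separate, relaxed molecules of the two sides, left-hand side subtracted from right-hand side; lower means further towards the negative; at 1.0 kcal/mol or less apart, two reaction energies are too close to call.

In the gas phase the 4-fluorophenyl member shows a reaction energy of -44.7 kcal/mol, the methyl member one of -49.4 kcal/mol; the methyl member's reaction energy is the lower of the two, by 4.7 kcal/mol.

For the reaction energy in a conductor-like polarizable continuum model of acetonitrile the calculation returns -39.2 kcal/mol for the 4-fluorophenyl member and -43.5 kcal/mol for the methyl member; the methyl member's reaction energy is the lower of the two, by 4.3 kcal/mol.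

The methyl member's reaction energy less the 4-fluorophenyl member's equals the energy of an exchange on paper, in which the methyl member's reaction runs forwards and the 4-fluorophenyl member's backwards.

As the medium changes, the 4-fluorophenyl member's reaction energy shifts by +5.5 kcal/mol, the methyl member's by +5.9 kcal/mol; the difference between the two changes by 0.4 kcal/mol, from -4.7 kcal/mol to -4.3 kcal/mol.

Within the class (301 counted pairs from 307 reactions), the median shift of a reaction energy is 5.4 kcal/mol in size, the median change of a difference 0.4 kcal/mol; eight in ten differences change by 1.0 kcal/mol or less; a lower member can be named in the gas phase in 193 pairs: in the conductor-like model of acetonitrile the same member is lower in 174, the other in none, and the call is too close in 19; this pair is part of that count.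

On a further pair from this class, estimate the difference in the conductor-like model of acetonitrile by the one in the gas phase; eight times out of ten the two lie within 1.0 kcal/mol; of the 193 ranked pairs the ranking survives in 174; the 0.4 kcal/mol of a difference compares with 5.4 kcal/mol for a reaction energy on its own: at least double; agreement between the two settings is counted; the accuracy of the continuum model is a separate matter.

For this pair the rule is off by 0.4 kcal/mol, a miss within the 1.0 kcal/mol that covers eight pairs in ten; the ranking is the same both times: the methyl member lies lower in the gas phase and in the conductor-like model of acetonitrile.

How often such an estimate holds was counted on some computed cases of the class; for further cases it may hold less often.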